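On seeing the structures, the forecaster thought of an aldehyde carbon-hydrogen bond being laid across a nitrogen-nitrogen double bond in a single event. The drawn reaction is `C[CH:3]=O.O/[N:2]=[N:5]\O>>C[C:3](=O)[N:2](O)[NH:5]O`. To fix the names, partner A is `C[CH:3]=O`, which bears C3 and H3, and partner B is `O/[N:2]=[N:5]\O`, which bears N2 and N5. C3 is the carbonyl carbon, with a methyl group on one side and H3 on the other. N2 and N5 are the two doubly bonded nitrogens, and each carries a hydroxyl group. In the product C3 is attached to N2, and the former H3 sits on N5. The reacting atoms C3, H3, N5 and N2 make up a ring of four atoms at the transition state.

The forecaster reasoned that a ring this small would give poor orbital overlap, so that the step should be costly. It thought that cutting the formyl hydrogen loose from the carbonyl carbon would be the main expense. The forecaster argued that the methyl group should ease matters slightly at the carbon. It reasoned that the lone pairs of the hydroxyl groups would make one nitrogen a fair nucleophile toward the carbonyl carbon, while the other nitrogen should stay able to take up the hydrogen. The forecaster judged that none of these helps would remove the basic cost of the small ring, and it guessed its barrier accordingly. For the geometry, the forecaster expected the hydrogen transfer and the carbon-nitrogen bonding to be at a similar middle stage. It pictured the old bond to hydrogen as clearly stretched, and it expected the new bond to nitrogen to be still long. To the forecaster, that meant a central transition state.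

Now to the computed result, beginning with the hydrogen. At the start the optimised structure has C3-H3 at 1.11 Å at the reactant end of the path. The saddle point shows C3-H3 at 1.30 Å at the transition state. The forecast of 1.38 Å for C3-H3 came out 0.08 Å too long, which counts as a hit. On the receiving side the calculation finds H3-N5 at 1.51 Å, to be set against H3-N5 at 1.02 Å at the product end of the path. As to that distance, the blind forecast of 1.32 Å for H3-N5 at the transition state came out 0.19 Å too short. The carbon-nitrogen contact has C3-N2 at 1.62 Å, and the finished amide-type bond has C3-N2 at 1.39 Å at the product end of the path.

How far has each bond come? A word on definitions: the bond orders are of Wiberg's kind, in the IAO basis and the charges are IAO charges. For the bond between the partners, C3-N2 stands at 64% of its change in bond order at the transition state. For the two bonds to hydrogen, C3-H3 stands at 43% of its change in bond order, and H3-N5 stands at 37% of its change in bond order. The carbon-nitrogen bonding is thus further along than the hydrogen transfer, whereas the forecaster had expected them at a similar stage. Over the whole set, on average the three forming and breaking bonds stand at 48% of their change in bond order. Regarding the place of the saddle point along the path, the blind forecast that the transition state would be central holds: this is a central transition state.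

That leaves the energy. By way of convention, barriers are counted from the complex of the two partners; unless something else is named they are given in electronic energy, in the gas phase, at B3LYP-D3(BJ)/def2-SVP. The two ends of the path are separated by a reaction energy of 0.4 kcal/mol in electronic energy between the minima at the two ends of the path at B3LYP-D3(BJ)/def2-SVP in the gas phase. The climb to the four-atom ring comes out as a barrier of 79.3 kcal/mol in electronic energy above the complex of the two partners at B3LYP-D3(BJ)/def2-SVP in the gas phase. On this count, the blind forecast of 38.0 kcal/mol for the barrier in electronic energy above the complex of the two partners at B3LYP-D3(BJ)/def2-SVP in the gas phase came out 41.3 kcal/mol too low.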